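`[NH:5]([c:3]1c[nH]nc1C(=O)N[C@H]1CC[C@H](OC)CC1)[C:1]([c:4]1n2c(cccc2)n[cH:7]1)=[O:6]`

On the nitrogen side of the moving part, a pyrazole ring is attached through C3 to N5, and H5 completes the substituents of N5. On the carbonyl side, C1 holds O6 and joins through C1-C4 to an imidazopyridine, a fused bicycle in which C4 is bonded to the bridgehead nitrogen and to C7. Next to C3 on the pyrazole ring stands a further carboxamide, whose nitrogen leads to a cyclohexane ring with a methoxy group at the opposite ring position. The whole molecule is drawn here: `[NH:5]([c:3]1c[nH]nc1C(=O)N[C@H]1CC[C@H](OC)CC1)[C:1]([c:4]1n2c(cccc2)n[cH:7]1)=[O:6]`.

What happens here is a rotation around the carbon-nitrogen bond of an N-aryl amide. C1-N5 is the axis: O6 and C4 stand on its carbonyl end, C3 and H5 on its nitrogen end. H5 is a single atom, whereas behind C3 follow the whole pyrazole ring and its carboxamide arm.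

The drawing leaves several matters open. Which of C3 and H5 faces O6 at each end of the path? How do they stand at the top? Does N5 keep its substituents in a common plane on the way over? How far does C1-N5 stretch, and do C1-O6 and C1-C4 respond? Does the imidazopyridine stay still during the turn? What does the passage cost?

A neural network potential named OrbMol v2 provided the structures and energies. The torsions come first, with the carbonyl end taken as the frame of reference. C3 and H5 trade places: C3 is on the side of O6 in the first minimum, H5 in the second minimum. The torsion angle O6-C1-N5-H5 goes from about 170° in the first minimum to 65° at the transition state and to about 10° in the second minimum. In the first minimum the dihedral angle O6-C1-N5-C3 is about -5°, at the transition state -62°, in the second minimum about -155°. At the transition state C3 and H5 straddle the carbonyl plane and lean toward O6. The geometry at the nitrogen and the bonds around C1 complete the picture. The sum of the three bond angles at N5 moves from 360° through about 340° at the transition state to 359°. C1-N5 runs from 1.36 Å in the first minimum to 1.44 Å in the transition state and to 1.38 Å in the second minimum. In the first minimum C1-O6 is 1.22 Å, at the transition state 1.21 Å, in the second minimum 1.21 Å. C1-C4 moves from 1.47 Å through 1.45 Å at the saddle to 1.48 Å. The group joined through C1-C4 turns as well: the tilt about C1-C4, counted from flat, is about 25° in the first minimum, about 0° at the saddle and about 45° in the second minimum.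

The potential aims to copy ωB97M-V/def2-TZVPD. The energies belong to these same stationary points.

The measure is gas-phase electronic energy, from the starting form, if nothing else is said. The path crosses a saddle point 15.7 kcal/mol above the start in electronic energy and presents a barrier of 15.3 kcal/mol in free energy at 298 K, low modes treated after Grimme. A single initial conformer underlies the barrier. The profile also holds 9.9 kcal/mol in electronic energy for the reverse step. Counted from the start, the final form is 5.8 kcal/mol higher in electronic energy. In free energy at 298 K the end lies at 5.5 kcal/mol against the start. Only one of the two ways over the top was computed.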